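`O=[C:4]1C[CH:1]=[CH:9][CH2:8][NH:7]1`

Two bonds are at stake: C8-H8 breaks and N7-H8 forms. The starting compound is `O=[C:4]1C[CH:1]=[CH:9][CH2:8][NH:7]1`, a ring of six atoms in which the nitrogen N7 stands between the carbonyl carbon C4 and the saturated carbon C8. C8 in turn is joined to C9, and C9 is drawn with a double bond to C1. The hydrogen H8 sits on C8 and has to end up on the neighbouring atom N7.

What does the product look like as drawn? It is `O=[C:4]1C[CH:1]=[CH:9][CH-:8][NH2+:7]1`: C8 now carries a negative formal charge, N7 carries a positive one and holds two hydrogens. The ring stays closed, and no atom other than H8 changes its partners.

What ring do the reacting atoms make on the way? H8 passes from C8 to N7, and these two are bonded to each other, so the reacting atoms C8, H8 and N7 close a ring of three atoms at the transition state.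

That leaves several questions open. Do the two bonds to H8 change in one go or in separate phases? Where on the path does the transition state lie? How high is the climb? Where does each bond reach its midpoint?

Two conventions are needed to follow the path. For the bookkeeping of bonds, by bond order is meant the Wiberg bond order in the IAO basis, by charge the IAO charge. For the energies, the level is B3LYP-D3(BJ)/def2-SVP in the gas phase and the energies are given in electronic energy, unless something else is named; a barrier is counted from the minimum at the reactant end of the path.

How is the bond change spread over the path? The calculation finds that along the path the bonds change in one stage.

Where does H8 stand near the reactant end of that stretch, and what is the energy there? The calculation gives a hydrogen still held by its carbon: at 8% of the stretch of the path in which the bonds change the electronic energy at B3LYP-D3(BJ)/def2-SVP in the gas phase is 48.9 kcal/mol above the minimum at the reactant end of the path, with N7-H8 at 1.52 Å (bond order 0.06), C8-H8 at 1.16 Å (0.84).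

The thing to watch next is each of the two bonds to H8 on its own scale of change. For the bond to carbon, C8-H8 is half changed at 46% of the stretch of the path in which the bonds change. For the bond to nitrogen, N7-H8 is half changed at 50% of that stretch.

Where is the top of the path? According to the calculation, the transition state lies at 61% of that stretch. As for its character, judged by how far the bond changes have come, the transition state is late.

How high is that top? The path's own level gives a barrier of 83.2 kcal/mol in electronic energy above the minimum at the reactant end of the path at B3LYP-D3(BJ)/def2-SVP in the gas phase. A second energy on the same geometries gives a barrier of 84.2 kcal/mol in electronic energy above the minimum at the reactant end of the path at ωB97M-V/def2-TZVP//B3LYP-D3(BJ)/def2-SVP in the gas phase.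

What remains is the product side of the stretch. There the points of interest are the distance of H8 from C8, the state of its bond to N7, and the energy of the molecule with its two formal charges on neighbouring atoms. In the calculation, at 93% of the stretch of the path in which the bonds change the electronic energy at B3LYP-D3(BJ)/def2-SVP in the gas phase is 77.7 kcal/mol above the minimum at the reactant end of the path, with N7-H8 at 1.04 Å (bond order 0.80), C8-H8 at 1.77 Å (0.05).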